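The bonds to be made and broken in `F[C:6](=[CH2:5])[CH2:7][N:8]=[N+:1]=[N-:9]>>F[C:6]([CH2:5][N:9]=[N+:1]=[N-:8])=[CH2:7]` are N9-C5, which forms, and N8-C7, which breaks. The step drawn here, read from left to right, is a [3,3]-sigmatropic shift of an allylic azide (Winstein rearrangement). The molecules on the two sides of this step are the same, though atoms have changed places: the step is degenerate. The reactant is an allyl azide with three carbons in its chain: C7 is a methylene carbon that holds the azide through N8, and C6 is double-bonded to the methylene end C5. Fluorine is the one substituent on the chain, at C6, and C5 and C7 each carry two hydrogens. The azide runs N8, N1, N9, with the positive formal charge on N1 and the negative one on the end atom N9. C6-C5 drops to a single bond and C7-C6 rises to a double bond. The product carries the azide on C5 through N9, with the negative formal charge on N8 and C7 as the new methylene end. Both barriers are electronic energies in the gas phase, counted from the reactant at its lowest located minimum, on geometries from B3LYP-D3(BJ)/def2-SVP. At B3LYP/def2-SVP this step's barrier is 29.4 kcal/mol, at B3LYP-D3(BJ)/def2-SVP 27.5 kcal/mol: a move by -1.9 kcal/mol. In its class, 141 steps computed alike, the same change comes to -2.5 kcal/mol in the median and to between -3.1 kcal/mol and -1.7 kcal/mol in eight of ten: this step lies inside that span. What carries over to a next step computed alike is the barrier at B3LYP/def2-SVP plus the class's median, with an allowance of 0.8 kcal/mol, as an estimate of the barrier at B3LYP-D3(BJ)/def2-SVP: the sum lay that near in eight of ten or more of the steps counted. The bare distance between this step's two barriers is 1.9 kcal/mol; with the median added the sum reads 26.9 kcal/mol and misses by 0.6 kcal/mol: within the allowance. The 141 steps counted include this step.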